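I begin with what the forecaster could see: the structures and the bonds that change. It could see no energy, no length and no charge. I read the drawing one atom at a time.

The reaction is `C[C:6](=O)[C@@H:9](N)[CH2:3][C:4](N)=O>>N[CH:9]=[CH2:3].C[C:6](=O)[C:4](N)=O`.

C6 is the acetyl carbon and is joined to C9. C9 carries the amino group and is joined to C3. C3 is joined to C4, the carboxamide carbon. I commit to that reading. C9-C6 breaks. C3-C4 breaks. C4-C6 forms. C9-C3 rises to a double bond. The two backbone carbons remain in `C=CN`. The acetyl carbon and the carboxamide carbon end up joined in `CC(=O)C(N)=O`.

Now the forecast, step by step. The forecaster reasoned that these changes run around one ring of four atoms, C9, C3, C4 and C6. The forecaster reasoned that the amino group on C9 would help a little as the bond to the acetyl carbon loosened. It expected the carbonyl on C4 to make that carbon a decent electrophile. The forecaster concluded that the squeezed ring, with two bonds breaking and one forming, would set the barrier. The help from the substituents should count for little against that.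

Then the lengths. The forecaster reasoned that the breaking bond C3-C4 should be stretched past its normal length and still be partly there. It expected the forming bond C4-C6 to be slightly shorter than that, because bond formation at the carbonyl carbon should drive the fragmentation. Then the overall look. It reasoned that breaking and making would be evenly advanced and that the two ends would be roughly balanced in energy, so the transition state should sit centrally.

Now I turn to the calculation. What follows is electronic energy at M06-2X/def2-TZVP on geometries from B3LYP-D3(BJ)/def2-SVP in the gas phase wherever nothing else is named, with each barrier counted from the minimum at the reactant end of the path. I start with the two ends. The step comes with a reaction energy in electronic energy between the minima at the two ends of the path at M06-2X/def2-TZVP//B3LYP-D3(BJ)/def2-SVP in the gas phase that comes to 21.0 kcal/mol. At this level, the step is more uphill than the forecast of roughly balanced ends suggested.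

Next the climb itself. With the saddle point and the minima on both sides kept as optimised at B3LYP-D3(BJ)/def2-SVP, the barrier in electronic energy above the minimum at the reactant end of the path in the gas phase comes to 78.1 kcal/mol at B3LYP-D3(BJ)/def2-SVP, 81.7 kcal/mol at ωB97M-V/def2-TZVP and 81.9 kcal/mol at M06-2X/def2-TZVP. The blind forecast of 58.0 kcal/mol for the barrier in electronic energy above the minimum at the reactant end of the path at M06-2X/def2-TZVP//B3LYP-D3(BJ)/def2-SVP in the gas phase came out 23.9 kcal/mol too low.

I move to the geometry, and I go bond by bond. The new bond C4-C6 is my next stop. It settles with C4-C6 at 1.55 Å at the product end of the path. On the way there, the calculation has C4-C6 at 1.81 Å at the transition state. The forecast of 2.05 Å for C4-C6 came out 0.24 Å too long.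

The breaking bond C3-C4 comes next. Its starting value is C3-C4 at 1.53 Å at the reactant end of the path. The optimised saddle point has C3-C4 at 1.55 Å at the transition state. The forecast of 2.15 Å for C3-C4 came out 0.60 Å too long.

That leaves C9-C6. It begins with C9-C6 at 1.54 Å at the reactant end of the path. The saddle point carries C9-C6 at 2.33 Å at the transition state.

Lengths alone are one view, and I want the electrons too. Charges are IAO charges and bond orders are Wiberg bond orders in the IAO basis, at B3LYP-D3(BJ)/def2-SVP. The saddle point shows C4-C6 with a bond order of 0.57 at the transition state, C9-C6 with a bond order of 0.18 and C3-C4 with a bond order of 0.89. Beside these stands C9-C3 with a bond order of 1.03.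

I check two carbons of the ring. On the acetyl carbon, the calculation has a charge of 0.38 e on C6 at the reactant end of the path and a charge of 0.27 e on C6 at the transition state. On the backbone carbon that carries the carboxamide group, it has a charge of -0.30 e on C3 at the reactant end of the path and a charge of -0.30 e on C3 at the transition state.

How far has each bond come? For the new bond, C4-C6 stands at 64% of its change in bond order. For the bond to the acetyl carbon on the backbone side, C9-C6 stands at 82% of its change in bond order. For the bond to the carboxamide carbon, C3-C4 stands at 7% of its change in bond order. The three forming and breaking bonds have made 51% of their change in bond order on average, with a synchronicity of 0.56 at the transition state. Breaking and making are less evenly advanced than the forecaster expected. On the sequence, along the path C9-C6 changes before C3-C4, and along the path C3-C4 lags behind C4-C6. The path runs in one stage. The blind forecast that the transition state would be central holds: this is a central transition state.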